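How high is the barrier for this turn? I set that question down and go to the drawing.

`c12CN(C)CCn1nc(c2)Nc1c([nH]nc(-c2ccc[c:2]([NH:3][C:4]([c:6]3cc4ccccc4s3)=[O:1])[c:7]2C)c1)=O`

I read the moving part off it: C4-N3, the bond joining the carbonyl carbon to the amide nitrogen. The step is a turn about the carbon-nitrogen bond in an N-aryl amide. C4 also holds O1 and the benzothiophene through C6. N3 also holds H3 and the aryl ring through C2. Beside C2 sits C7, and C7 carries a methyl group. I lean on one calculation for everything that follows. The source of the geometries and energies is the neural network potential OrbMol v2.

Now for a blind forecast; it saw the kind of step, the drawing and a short note on the start, and no number. The forecaster read the start as the usual trans secondary amide and took it for the global preference. It judged that the end form paid a price, with the aromatic groups crowding each other and the carbonyl and nitrogen-hydrogen dipoles lining up less well, though the ortho methyl already twisted the aryl ring, which allowed face-to-edge stacking, and dispersion softened the penalty. It therefore placed the end above the start. For the barrier, it reasoned that the nitrogen had to stop donating its lone pair into the carbonyl, and that the benzothiophene and the aryl group weakened this donation and brought the barrier below that of a simple alkyl amide. Yet the twisted ring competed only partly for the lone pair, and a favourable sulfur-oxygen or conjugated arrangement at the start was lost at the saddle, which kept the reduction modest. At the saddle, it pictured the axis stretching as its partial double-bond character went.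

Now I walk along the path, point by point. The side of O1 is held by C2 at the outset and by H3 at the finish. At the outset the torsion O1-C4-N3-H3 is about 170°, at the top 71°, at the finish about -5°. The torsion angle O1-C4-N3-C2 reads -61° at the top, against about 0° at the outset and about 180° at the finish. At the top both groups on N3 lean toward O1, one on each face of the carbonyl plane. I stay with the geometry a while. At the top C4-N3 measures 1.44 Å; it is 1.37 Å at the outset and 1.36 Å at the finish. The sum of the three bond angles at N3 moves from 359° through about 340° at the top to 360°. My eye moves outward along the chain. C4-C6 goes from 1.49 Å through 1.47 Å at the top to 1.49 Å. At the outset C4-O1 is 1.21 Å, at the top 1.20 Å, at the finish 1.22 Å. At the outset the tilt about C2-N3, counted from flat, is about 30°, at the top about 30°, at the finish about 75°. A turn about C2-N3 comes with the motion. I pause to recall where the figures come from. OrbMol v2 imitates ωB97M-V in def2-TZVPD. I turn to the energies now. Counting starts at the first minimum, in gas-phase electronic energy. The path makes a climb of 12.5 kcal/mol to the saddle point. The path was followed from a single initial conformer. The second minimum sits 4.7 kcal/mol below the first. That leaves a return barrier of 17.2 kcal/mol. Only one of the two ways over the top was followed. I hold the forecast against all this, line by line. The guess for the barrier, 16.5 kcal/mol, lay 4.0 kcal/mol too high. The guess for end minus start, 3.5 kcal/mol, was 8.2 kcal/mol too high. The guess for the axis at the transition state, 1.43 Å, proved 0.01 Å too short.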